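In the reactant `N/[CH:6]=[CH:5]\[CH2:2][C:9](=[O:8])[C:3](=O)O` the ketone carbon C9 sits between two carbon neighbours: the methylene carbon C2 on one side and the carboxyl carbon C3 on the other. C9 carries the oxygen O8. C2 is joined to C5, which is double-bonded to C6, and C6 bears the amino group. The products are carbon monoxide, `[O+:8]#[C-:9]`, and the amino acid `N[CH:6]([C:3](=O)O)[CH:5]=[CH2:2]`, in which the carboxyl group stands on C6 and the double bond lies between C5 and C2.

Reading one side against the other gives the changes. C3-C9 breaks and C2-C9 breaks, which releases C9 with O8 as carbon monoxide. C3-C6 forms, and with it the carboxyl group moves to the carbon that bears the amino group. C6-C5 drops to a single bond, C2-C5 rises to a double bond, and C9-O8 rises to a triple bond. At the saddle point, five of the six labelled atoms form a ring, and one bond that changes lies outside that ring.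

The saddle point and the minima on both sides were optimised at B3LYP-D3(BJ)/def2-SVP in the gas phase; every other level enters as a single point on those structures. Two questions are open. How high is the barrier for a step that cuts two carbon-carbon bonds at one carbonyl carbon? And by how much does the number differ among the four levels applied to this one saddle point?

On conventions: what follows is electronic energy at B3LYP-D3(BJ)/def2-SVP in the gas phase wherever nothing else is named, with each barrier counted from the minimum at the reactant end of the path.

The shifts come before the absolute values, beginning with the same level taken without its dispersion term. In the calculation, going from B3LYP-D3(BJ)/def2-SVP to B3LYP/def2-SVP//B3LYP-D3(BJ)/def2-SVP, in electronic energy in the gas phase, raises the barrier, counted from the minimum at the reactant end of the path, by 1.4 kcal/mol. The next level differs from the geometry's own in both its parts, and here going from B3LYP-D3(BJ)/def2-SVP to M06-2X/def2-TZVP//B3LYP-D3(BJ)/def2-SVP, in electronic energy in the gas phase, lowers the barrier, counted from the minimum at the reactant end of the path, by 1.5 kcal/mol. For the remaining level, going from B3LYP-D3(BJ)/def2-SVP to ωB97M-V/def2-TZVP//B3LYP-D3(BJ)/def2-SVP, in electronic energy in the gas phase, moves the barrier, counted from the minimum at the reactant end of the path, by 0.5 kcal/mol, which counts as about the same.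

The barriers themselves can now be set out in the same order of levels: with the saddle point and the minima on both sides kept as optimised at B3LYP-D3(BJ)/def2-SVP, the barrier in electronic energy above the minimum at the reactant end of the path in the gas phase comes to 61.0 kcal/mol at B3LYP-D3(BJ)/def2-SVP, 62.4 kcal/mol at B3LYP/def2-SVP, 59.4 kcal/mol at M06-2X/def2-TZVP and 60.5 kcal/mol at ωB97M-V/def2-TZVP.

The reaction energies, between the minima at the two ends of the path, complete the account of this case. The geometry's own level yields a reaction energy in electronic energy between the minima at the two ends of the path at B3LYP-D3(BJ)/def2-SVP in the gas phase that comes to 13.8 kcal/mol. Its counterpart on the same structures has a reaction energy in electronic energy between the minima at the two ends of the path at B3LYP/def2-SVP//B3LYP-D3(BJ)/def2-SVP in the gas phase that comes to 13.4 kcal/mol. The third level returns a reaction energy in electronic energy between the minima at the two ends of the path at M06-2X/def2-TZVP//B3LYP-D3(BJ)/def2-SVP in the gas phase that comes to 5.4 kcal/mol. The fourth comes out with a reaction energy in electronic energy between the minima at the two ends of the path at ωB97M-V/def2-TZVP//B3LYP-D3(BJ)/def2-SVP in the gas phase that comes to 4.6 kcal/mol.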